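Start with what is drawn. One molecule is `O=C1CC[N+:3](=[CH2:5])[N-:8]1`, a five-membered ring with a carbonyl group in it. N8 carries the negative charge and sits directly on the carbonyl carbon. Its ring neighbour N3 carries the positive charge and holds the methylene carbon C5, outside the ring, through a double bond. Two ring methylene groups lead from N3 back to the carbonyl carbon. The other molecule is `C[C:1]#[C:2]c1cccc(F)c1`, an internal alkyne. C1 bears a methyl group. C2 bears a phenyl ring with a fluorine meta to the alkyne. Neither end of the triple bond has a hydrogen on it, and the two substituents are what tell the ends apart.

Two bonds form on each path, and the same atoms take part: C5 and N8 on one side, the two alkyne carbons on the other. Only the pairing differs. Path 2 as drawn: `O=C1CC[N+:3](=[CH2:5])[N-:8]1.C[C:1]#[C:2]c1cccc(F)c1>>C[C:1]1=[C:2](c2cccc(F)c2)[CH2:5][N:3]2CCC(=O)[N:8]21`. Here C5-C2 forms and N8-C1 forms, joining the methylene to the aryl-bearing carbon and N8 to the methyl-bearing carbon. Path 1 as drawn: `O=C1CC[N+:3](=[CH2:5])[N-:8]1.C[C:1]#[C:2]c1cccc(F)c1>>C[C:1]1=[C:2](c2cccc(F)c2)[N:8]2C(=O)CC[N:3]2[CH2:5]1`. Here C5-C1 forms and N8-C2 forms, the crossed pairing. On both paths C5-N3 drops to a single bond, and the triple bond ends up as a ring double bond.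

The forecaster reasoned that C5 would attach to the alkyne first. It reasoned that the alkyne carbon still unbonded at that stage would collect charge and radical character. The forecaster expected that the aryl-bearing carbon would carry this well, and that the methyl-bearing carbon would carry it poorly. Path 1 would then leave C2 and its ring to take up that character while N8 closes onto it. The forecaster expected that path 1 would have the lower barrier and guessed a size for the gap as well.

A note to self on the energies: unless the sentence names something else, read every energy as electronic energy at ωB97M-V/def2-TZVP on geometries from B3LYP-D3(BJ)/def2-SVP in the gas phase and every barrier as measured from the separated molecules.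

The blind forecast that path 1 would have the lower barrier does not hold: the barrier in electronic energy above the separated molecules at ωB97M-V/def2-TZVP//B3LYP-D3(BJ)/def2-SVP in the gas phase on path 2, 9.8 kcal/mol, is lower than that on path 1, 11.6 kcal/mol.

As for the size of the gap, the blind forecast of 2.0 kcal/mol for the gap by which path 1 would lie below the other, both barriers taken in electronic energy above the separated molecules at ωB97M-V/def2-TZVP//B3LYP-D3(BJ)/def2-SVP in the gas phase, came out 3.8 kcal/mol too large.

Next, the geometry at each saddle point, and how far each new bond has come. One convention to fix first: the bond orders are of Wiberg's kind, in the IAO basis, at B3LYP-D3(BJ)/def2-SVP.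

Path 2 at its saddle point shows lengths of 2.17 Å for C5-C2 and 2.25 Å for N8-C1 at the transition state of path 2. In terms of bond order, C5-C2 has made 33% of its change in bond order, and N8-C1 has made 25% of its change in bond order.

Now the crossed pairing. Path 1 at its saddle point shows lengths of 2.11 Å for C5-C1 and 2.49 Å for N8-C2 at the transition state of path 1. Here too, C5-C1 has made 37% of its change in bond order, and N8-C2 has made 18% of its change in bond order. Reading those two side by side, C5-C1 is further along than N8-C2 at the transition state of path 1.

And the position along the reaction coordinate? The transition state is early in both paths.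

Back to the two barriers, set against each other directly: the barrier in electronic energy above the separated molecules at ωB97M-V/def2-TZVP//B3LYP-D3(BJ)/def2-SVP in the gas phase of path 1 lies 1.8 kcal/mol above that of path 2. The verdict for these two saddle points: path 2 is favoured over path 1, of the paths computed.

The functional used for the geometries gives a second pair of barriers to keep beside these: the barrier in electronic energy above the separated molecules at B3LYP-D3(BJ)/def2-SVP in the gas phase on path 2, 6.0 kcal/mol, and that on path 1, 6.1 kcal/mol, are about the same.

That leaves the ends of the two paths. The products are `CC1=C(c2cccc(F)c2)CN2CCC(=O)N12` for path 2 and `CC1=C(c2cccc(F)c2)N2C(=O)CCN2C1` for path 1. For the overall step, the reaction energy in electronic energy between the separate, relaxed molecules of the two sides at ωB97M-V/def2-TZVP//B3LYP-D3(BJ)/def2-SVP in the gas phase on path 2, -58.6 kcal/mol, is lower than that on path 1, -56.0 kcal/mol.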